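`CC(=O)O[C:4]1=[CH:5][C:2](=O)[C@@H:8]1F`

Let us begin with the bonds that have to be made and broken. C2-C8 breaks. C5-C4 drops to a single bond. C2-C5 rises to a double bond. C4-C8 rises to a double bond. That is the whole list: one bond lost, and three that stay between the same atoms and change their order. Here is the reaction on the board, with those labels on the atoms: `CC(=O)O[C:4]1=[CH:5][C:2](=O)[C@@H:8]1F>>CC(=O)O/[C:4]([CH:5]=[C:2]=O)=[CH:8]/F`.

We read the left side slowly. The reactant is drawn with a four-membered ring. Going round it we meet C2, C5, C4 and C8, in that order. C2 carries the carbonyl oxygen, C4 carries the acetoxy group through its oxygen, and C8 carries fluorine and one hydrogen. The double bond of the ring lies between C4 and C5.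

Now the right side. The ring is gone. C8 stands at the end of an open chain with its fluorine, doubly bonded to C4, and C4 still carries the acetoxy group. From C4 the chain runs on through C5 to C2 and the oxygen, and those three atoms are joined by a run of two double bonds.

As drawn, from left to right, this step is an electrocyclic ring opening of a cyclobutenone to a vinylketene.

What do we want from the calculation? How high is the barrier? Where along the path does the transition state lie? How many stages does the path have? And how do the two ends of the path stand against each other in energy?

We note our terms at the side of the board. Energies are given in electronic energy at B3LYP-D3(BJ)/def2-SVP in the gas phase, unless something else is named, and a barrier is counted from the minimum at the reactant end of the path. For the bonds, the charges are IAO charges and the bond orders are of Wiberg's kind, in the IAO basis.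

Now we walk the path, starting from the reactant end. The bond to watch is the one that is lost. We put a finger on C2-C8 at this spot: 1% into the stretch of the path in which the bonds change, the electronic energy at B3LYP-D3(BJ)/def2-SVP in the gas phase stands at 11.8 kcal/mol above the minimum at the reactant end of the path; C2-C8 is 1.66 Å long (bond order 0.83). Where does that bond stand in the course of its change? C2-C8 reaches half of its change at 47% of the stretch of the path in which the bonds change.

Next we turn to the top of the climb. Where along the path does it lie? The transition state comes at 55% of that stretch. Judged by how far the bond changes have come, the transition state is late. And how many stages are there on the way? The path runs in one stage.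

How high is the top, then? The climb comes out as a barrier in electronic energy above the minimum at the reactant end of the path at B3LYP-D3(BJ)/def2-SVP in the gas phase that comes to 31.7 kcal/mol. Beside it stands a barrier in electronic energy above the minimum at the reactant end of the path at ωB97M-V/def2-TZVP//B3LYP-D3(BJ)/def2-SVP in the gas phase that comes to 35.9 kcal/mol.

On the other side of the top we return to C2-C8: 95% into the stretch of the path in which the bonds change, the electronic energy at B3LYP-D3(BJ)/def2-SVP in the gas phase stands at 19.7 kcal/mol above the minimum at the reactant end of the path; C2-C8 is 2.50 Å long (bond order 0.11). The point at 95% of that stretch is not the path's end: its energy stands 19.7 kcal/mol above the minimum at the product end of the path. The step has a reaction energy of 0.0 kcal/mol in electronic energy between the minima at the two ends of the path at B3LYP-D3(BJ)/def2-SVP in the gas phase.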